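`CC(=O)[N-:4]/[N+:3](C)=[N:8]/C.C/[CH:5]=[CH:1]/CC#N>>CC(=O)[N:4]1[N:3](C)[N:8](C)[C@@H:5](C)[C@@H:1]1CC#N`

`CC(=O)[N-:4]/[N+:3](C)=[N:8]/C.CO/[CH:1]=[CH:5]/C>>CO[C@@H:1]1[N:4](C(C)=O)[N:3](C)[N:8](C)[C@H:5]1C`

One class holds both reactions shown: taken from left to right as drawn, either one is a 1,3-dipolar cycloaddition of an azimine to an alkene.

Both reactions start from the same azimine, `C/[N:8]=[N+:3](\C)[N-:4]C(C)=O`: a chain of three nitrogens in which N4 carries an acetyl group and the minus charge, N3 carries a methyl group and the plus charge, and N8 carries a methyl group and is double-bonded to N3. Its partner on the left-hand side is an alkene with a C5-C1 double bond and a methyl group on C5. The right-hand side of each reaction is a single molecule built on a ring of five atoms: N4, N3, N8, C5 and C1. Two new bonds close that ring, N8-C5 and N4-C1. No link between atoms disappears altogether as drawn: N8-N3 drops to a single bond, C5-C1 drops to a single bond, and the two formal charges are gone. The one changed group is on C1. The cyanomethyl member starts from `C/[CH:5]=[CH:1]/CC#N`, whose group is joined to C1 through its methylene carbon, and that carbon bears the cyano group. The methoxy member starts from `C/[CH:5]=[CH:1]/OC`, whose group is joined to C1 through its oxygen. On both sides of both reactions, the group sits directly on C1, an atom whose bonds change.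

A reaction energy is, for both members, the difference between the separate, relaxed molecules of the two sides, left-hand side subtracted from right-hand side; two reaction energies within 1.0 kcal/mol of each other are too close to call; otherwise the more negative one is named as the lower; neither the kind of energy nor the medium changes: each number is an electronic reaction energy in the gas phase; the structures of reactants and products were optimised once, at B3LYP-D3(BJ)/def2-SVP, and both levels use them.

Taken at B3LYP-D3(BJ)/def2-SVP, the reaction energy is -48.5 kcal/mol in the cyanomethyl member's case and -50.6 kcal/mol in the methoxy member's, so that the methoxy member lies 2.1 kcal/mol lower.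

At B3LYP-D3(BJ)/def2-TZVP the cyanomethyl member shows a reaction energy of -37.8 kcal/mol, the methoxy member one of -40.9 kcal/mol; the methoxy member's reaction energy is the lower of the two, by 3.1 kcal/mol.

The difference, the methoxy member's reaction energy less the cyanomethyl member's, is itself a reaction energy: that of a formal exchange, the methoxy member's reaction run forwards and the cyanomethyl member's run backwards.

On going from B3LYP-D3(BJ)/def2-SVP to B3LYP-D3(BJ)/def2-TZVP the reaction energy of the cyanomethyl member shifts by +10.7 kcal/mol, the one of the methoxy member by +9.7 kcal/mol: the difference goes from -2.1 kcal/mol to -3.1 kcal/mol, a change of 1.0 kcal/mol.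

Within the class (289 counted pairs from 214 reactions), 0.6 kcal/mol is the median size of a difference's change, 10.1 kcal/mol that of a reaction energy's shift; in eight pairs out of ten the change is 1.4 kcal/mol or less; ranking is possible at B3LYP-D3(BJ)/def2-SVP for 224 pairs: at B3LYP-D3(BJ)/def2-TZVP the ranking comes out the same in 201, opposite in 1, too close to call in 22; this pair is part of that count.

If the pair is a new one of this class, the difference at B3LYP-D3(BJ)/def2-TZVP can be put equal to the one at B3LYP-D3(BJ)/def2-SVP, a rule that is off by 1.4 kcal/mol or less eight times out of ten; of the 224 ranked pairs the ranking survives in 201; the 0.6 kcal/mol of a difference compares with 10.1 kcal/mol for a reaction energy on its own: at least double; the 1.4 kcal/mol reflects how the differences scatter, not how accurate either level is.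

This pair's own difference changes by 1.0 kcal/mol between the two settings, within the rule's 1.4 kcal/mol; at B3LYP-D3(BJ)/def2-SVP as at B3LYP-D3(BJ)/def2-TZVP, the lower reaction energy belongs to the methoxy member.

How often such an estimate holds was counted on some computed cases of the class; for further cases it may hold less often.

The reaction energies are better taken from ωB97M-V/def2-TZVP, which on the same geometries gives -49.3 kcal/mol for the cyanomethyl member and -53.9 kcal/mol for the methoxy member.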